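Start with the drawn structures. The methyl member is `C[c:6]1o[c:2](N)[c:3](C)[c:5]1C`, the hydrogen member is `C[c:5]1[cH:6]o[c:2](N)[c:3]1C`. Each is a five-membered ring with one oxygen, and the oxygen sits between C2 and C6. C2 bears an amino group in both, and C3 and C5 each bear a methyl group in both. The one change is the group on C6: a methyl group in one case, a hydrogen in the other. C6 is itself a reacting atom. The new bond C2-C6 forms across the ring, giving `CC1=C(C)[C@@]2(N)O[C@@]12C` and `CC1=C(C)C2(N)OC12`, in which a three-membered ring containing the oxygen is fused to a four-membered carbon ring.

From the structures alone, the forecaster reasoned that the barrier comes from giving up the cyclic conjugation and from bending C2 and C6 toward each other. It reasoned that C6 would take on partial radical and cationic character on the way up, and that a methyl group there should feed electron density into it. The forecaster also thought that the neighbouring methyl groups on C5 and C6 press on each other in the flat reactant, and that this should ease as C6 turns tetrahedral. Any extra stabilisation of the reactant by the methyl group was expected to count for little. The forecaster therefore expected the methyl member to have the lower barrier, by a clear gap.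

For all energies, the level is ωB97M-V/def2-TZVP//B3LYP-D3(BJ)/def2-SVP in the gas phase and the energies are given in electronic energy, unless something else is named; a barrier is counted from the minimum at the reactant end of the path. On the ranking of the two, the blind forecast that the methyl member would have the lower barrier does not hold: the barrier in electronic energy above the minimum at the reactant end of the path at ωB97M-V/def2-TZVP//B3LYP-D3(BJ)/def2-SVP in the gas phase for the methyl member, 86.4 kcal/mol, is higher than that for the hydrogen member, 85.2 kcal/mol. Put as one difference, the barrier in electronic energy above the minimum at the reactant end of the path at ωB97M-V/def2-TZVP//B3LYP-D3(BJ)/def2-SVP in the gas phase of the methyl member lies 1.2 kcal/mol above that of the hydrogen member. The blind forecast of 2.0 kcal/mol for the gap by which the methyl member would lie below the other, both barriers taken in electronic energy above the minimum at the reactant end of the path at ωB97M-V/def2-TZVP//B3LYP-D3(BJ)/def2-SVP in the gas phase, came out 3.2 kcal/mol too large.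

Now the transition states, one member at a time. The changed group sits on C6, and the bond to ask about is C2-C6. A word on the yardstick: by bond order is meant the Wiberg bond order in the IAO basis, at B3LYP-D3(BJ)/def2-SVP. In the calculation, C2-C6 stands at 36% of its change in bond order at the transition state of the methyl member, and the transition state of the methyl member is early. For the other ring, C2-C6 stands at 42% of its change in bond order at the transition state of the hydrogen member, and the transition state of the hydrogen member is central.

Where does the step end? Here the reaction energy in electronic energy between the minima at the two ends of the path at ωB97M-V/def2-TZVP//B3LYP-D3(BJ)/def2-SVP in the gas phase for the hydrogen member, 60.9 kcal/mol, is higher than that for the methyl member, 59.5 kcal/mol.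

The geometries carry energies of their own as well. The optimised structures show a barrier for the methyl member of 87.8 kcal/mol in electronic energy above the minimum at the reactant end of the path at B3LYP-D3(BJ)/def2-SVP in the gas phase. Beside it stands a barrier for the hydrogen member of 87.6 kcal/mol in electronic energy above the minimum at the reactant end of the path at B3LYP-D3(BJ)/def2-SVP in the gas phase.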